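Question: what does the step `F[C:4]1=[CH:7][CH2:8][C:5](=[O:2])[CH2:6]1>>[O+:2]#[C-:5].F[C:4]([CH:7]=[CH2:8])=[CH2:6]` do to the bonds of its ring, and what is its computed barrier? In the five-membered ring of `[O:2]=[C:5]1[CH2:8][CH:7]=[C:4](F)[CH2:6]1`, the carbonyl carbon C5 carries O2 and is flanked by two methylene groups, C6 and C8; C6 is attached to C4, the fluorine-bearing carbon, C8 is attached to C7, the carbon with one hydrogen, and C4 and C7 share the ring's double bond. The step drawn here, read from left to right, is a cheletropic loss of carbon monoxide from a cyclic ketone to a diene. C8-C5 and C6-C5 break, which frees C5 and O2 as `[C-:5]#[O+:2]`, drawn with a triple bond between them, a formal negative charge on C5 and a formal positive charge on O2. C7-C4 drops to a single bond. C8-C7 rises to a double bond, and C4-C6 rises to a double bond. The four remaining carbons make up the diene `[CH2:8]=[CH:7][C:4](=[CH2:6])F`, in which C4 and C7 are the inner carbons and C6 and C8 are the ends. The zero of every barrier is the reactant at its lowest located minimum; a solvent model enters by single points alone, on the geometries optimised in the gas phase; barriers are told in electronic energy, at B3LYP-D3(BJ)/def2-SVP. In a conductor-like polarizable continuum model of acetonitrile this step's barrier is 54.6 kcal/mol; in the SMD (solvation model based on density) continuum model of acetonitrile it is 56.5 kcal/mol, a shift of +1.9 kcal/mol with the change of model. Among the steps counted for the class, 453 in all, the shifts centre on a median of +1.3 kcal/mol, with eight of ten inside +1.0 kcal/mol to +2.1 kcal/mol; this step belongs to those counted and lies within that span. With a further step of the class in view, the barrier in the conductor-like model of acetonitrile plus 1.3 kcal/mol serves as the estimate of the one in the SMD model of acetonitrile; the margin on that is 0.8 kcal/mol (so far does the span reach from its median); the margin is on the shift alone, not on how true either model is; the margin of this class is larger than half of its median shift (0.8 kcal/mol against 1.3 kcal/mol): in eight of ten counted steps the barrier shifts the same way, by +1.0 kcal/mol at one end and +2.1 kcal/mol at the other. With this step's own numbers the rule reads 54.6 kcal/mol plus 1.3 kcal/mol, or 55.9 kcal/mol; the calculation in the SMD model of acetonitrile gives 56.5 kcal/mol; the two lie 0.6 kcal/mol apart, inside the margin; with nothing added the gap would be 1.9 kcal/mol.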